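What can be read off the drawings before any number is asked for? Both molecules are allyl vinyl ethers, `[CH2:9]=[CH:7][O:8][C@H:5]([CH:4]=[CH2:3])c1ccccc1` and `[CH2:9]=[CH:7][O:8][C@@H:5]([CH:4]=[CH2:3])C(F)(F)F`. In each, C9-C3 forms and O8-C5 breaks, and the six reacting atoms make up the ring of the transition state, a boat in both members. The one thing changed is the group on C5: a phenyl group in one case, a trifluoromethyl group in the other. C5 is an atom that gives up a bond, the one to O8, and the varied group sits directly on it.

What would one expect from that alone? The forecaster reasoned that the bond to oxygen would be breaking faster than the new carbon-carbon bond would be forming, so that C5 would take on some cation-like character. It reasoned that a phenyl group could spread such character over its ring and would begin to conjugate with the emerging double bond next to it. The trifluoromethyl group was expected to pull electrons away from C5 and to offer no such conjugation. The forecaster concluded that the phenyl member should have the easier climb, by a clear gap.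

An energy is needed now, and its convention has to be fixed: the level is M06-2X/def2-TZVP//B3LYP-D3(BJ)/def2-SVP in the gas phase and the energies are given in electronic energy, unless something else is named; a barrier is counted from the reactant at its lowest located minimum. At this level of theory the barrier of the trifluoromethyl member lies 2.5 kcal/mol above that of the phenyl member. On the direction, the forecast that the phenyl member would have the lower barrier holds: the barrier for the phenyl member, 36.5 kcal/mol, is lower than that for the trifluoromethyl member, 39.0 kcal/mol. On the size, the forecast of 4.0 kcal/mol for the gap by which the phenyl member would lie below the other came out 1.5 kcal/mol too large, which counts as a hit.

What do the two transition states look like? A word on terms is due: by bond order is meant the Wiberg bond order in the IAO basis, by charge the IAO charge, at B3LYP-D3(BJ)/def2-SVP. The group stands on C5. O8-C5 is the bond to ask about at the start, and the calculation gives that O8-C5 at the transition state of the trifluoromethyl member, 1.96 Å, is shorter than that bond at the transition state of the phenyl member, 2.02 Å. For the other bond, at this level C9-C3 at the transition state of the phenyl member, 2.61 Å, is longer than that bond at the transition state of the trifluoromethyl member, 2.43 Å. Which bond has come further within each member? The calculation finds that O8-C5 is further along than C9-C3 at the transition state of the phenyl member, and likewise at the transition state of the trifluoromethyl member, O8-C5 is further along than C9-C3. As to position along the path, this level gives that the transition state is central in both members.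

How much charge sits on the substituted carbon? By the calculation, the charge on C5 at the transition state of the trifluoromethyl member, -0.05 e, is more negative than that at the transition state of the phenyl member, 0.01 e. On its departing neighbour, the charge on O8 at the transition state of the phenyl member, -0.45 e, is more negative than that at the transition state of the trifluoromethyl member, -0.42 e. At the far end of the allyl part, this level gives that the charge on C3 at the transition state of the phenyl member, -0.22 e, and that at the transition state of the trifluoromethyl member, -0.21 e, are about the same. Where does the step end? At this level the reaction energy in electronic energy between the separate, relaxed molecules of the two sides at M06-2X/def2-TZVP//B3LYP-D3(BJ)/def2-SVP in the gas phase for the phenyl member, -18.1 kcal/mol, and that for the trifluoromethyl member, -17.5 kcal/mol, are about the same.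

What comes with the lower barrier in this pair? In this pair the lower barrier at M06-2X/def2-TZVP goes with the longer C9-C3 distance at the transition state. In this pair the lower barrier goes with the more positive charge on C5 at the transition state.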